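Five reacting atoms make up the ring at the saddle point, and the new bonds of this step lie in it: `CC(=O)/[C:2](C)=[S+:5]/[O-:9].FC(F)C[C:3]#[CH:8]>>CC(=O)[C@:2]1(C)[S:5][O:9][C:3](CC(F)F)=[CH:8]1`. C2, S5 and O9 come from the sulfine, C3 and C8 from the alkyne. As drawn, from left to right, this step is a 1,3-dipolar cycloaddition of a sulfine (a thiocarbonyl oxide) to an alkyne. This sulfine has two forms, and this step starts from the one with the larger group on carbon across from the oxygen; its barrier and reaction energy count from that form alone.

On the left, C2 carries a methyl group and an acetyl group and is drawn double to S5. S5 bears a formal positive charge, and O9 on S5 bears a formal negative one. The partner is a terminal alkyne: C8 holds the hydrogen and C3 holds the difluoroethyl group. Reading across the arrow, C2-C8 forms and O9-C3 forms. C2-S5 drops to a single bond, and C8-C3, a triple bond on the left, stands as a double bond in the product.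

The saddle point and the minima on both sides were optimised at B3LYP-D3(BJ)/def2-SVP, in gas phase. Those structures stay as they are for everything below, and each other level is a single-point energy on them. Two things are open for a chemist deciding how much weight to put on a quoted figure. How high is the barrier to closing this ring, and how much energy does the step release? And how far does each of these numbers differ from one level to the next?

Unless the sentence names something else, read every energy as electronic energy at B3LYP-D3(BJ)/def2-SVP in the gas phase and every barrier as measured from the separated molecules. In the calculation, closing the ring takes an 11.4 kcal/mol barrier at B3LYP-D3(BJ)/def2-SVP in the gas phase, in electronic energy, above the separated molecules. The step as a whole comes out with a reaction energy of -62.3 kcal/mol at B3LYP-D3(BJ)/def2-SVP in the gas phase, in electronic energy, between the separate, relaxed molecules of the two sides.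

Take the basis set next: B3LYP-D3(BJ)/def2-TZVP differs from the geometry's own level in that one respect. The ring closure here faces a 20.1 kcal/mol barrier at B3LYP-D3(BJ)/def2-TZVP//B3LYP-D3(BJ)/def2-SVP in the gas phase, in electronic energy, above the separated molecules. The two sides of the arrow stand at a reaction energy of -43.0 kcal/mol at B3LYP-D3(BJ)/def2-TZVP//B3LYP-D3(BJ)/def2-SVP in the gas phase, in electronic energy, between the separate, relaxed molecules of the two sides. From B3LYP-D3(BJ)/def2-SVP to B3LYP-D3(BJ)/def2-TZVP//B3LYP-D3(BJ)/def2-SVP the barrier, counted from the separated molecules, rises by 8.7 kcal/mol; both barriers are in electronic energy in the gas phase.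

Keeping that basis set and swapping the functional brings in PBE0-D3(BJ)/def2-TZVP. Ring closure now meets a 19.1 kcal/mol barrier at PBE0-D3(BJ)/def2-TZVP//B3LYP-D3(BJ)/def2-SVP in the gas phase, in electronic energy, above the separated molecules. For the whole step there is a reaction energy of -51.5 kcal/mol at PBE0-D3(BJ)/def2-TZVP//B3LYP-D3(BJ)/def2-SVP in the gas phase, in electronic energy, between the separate, relaxed molecules of the two sides. From B3LYP-D3(BJ)/def2-SVP to PBE0-D3(BJ)/def2-TZVP//B3LYP-D3(BJ)/def2-SVP the barrier, counted from the separated molecules, rises by 7.7 kcal/mol; both barriers are in electronic energy in the gas phase.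

The last two levels share another basis set. The same saddle point gets a 19.7 kcal/mol barrier at B3LYP/6-31G(d)//B3LYP-D3(BJ)/def2-SVP in the gas phase, in electronic energy, above the separated molecules. The step as a whole carries a reaction energy of -52.8 kcal/mol at B3LYP/6-31G(d)//B3LYP-D3(BJ)/def2-SVP in the gas phase, in electronic energy, between the separate, relaxed molecules of the two sides. From B3LYP-D3(BJ)/def2-SVP to B3LYP/6-31G(d)//B3LYP-D3(BJ)/def2-SVP the barrier, counted from the separated molecules, rises by 8.3 kcal/mol; both barriers are in electronic energy in the gas phase.

Same basis set, another functional: that leaves M06-2X/6-31G(d). Here the ring closure faces a 14.4 kcal/mol barrier at M06-2X/6-31G(d)//B3LYP-D3(BJ)/def2-SVP in the gas phase, in electronic energy, above the separated molecules. Across the arrow stands a reaction energy of -66.8 kcal/mol at M06-2X/6-31G(d)//B3LYP-D3(BJ)/def2-SVP in the gas phase, in electronic energy, between the separate, relaxed molecules of the two sides. From B3LYP-D3(BJ)/def2-SVP to M06-2X/6-31G(d)//B3LYP-D3(BJ)/def2-SVP the barrier, counted from the separated molecules, rises by 3.0 kcal/mol; both barriers are in electronic energy in the gas phase.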